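In `[N-:7]=[N+:4]=[O:1].C[C:6](C1CCCC1)=[CH2:2]>>C[C@:6]1(C2CCCC2)[N:7]=[N:4][O:1][CH2:2]1`, O1-C2 forms, N7-C6 forms, O1-N4 drops to a single bond and C2-C6 drops to a single bond. The step drawn here, read from left to right, is a 1,3-dipolar cycloaddition of nitrous oxide to an alkene. Nitrous oxide, `[N-:7]=[N+:4]=[O:1]`, is a chain of three atoms with N4 in the middle; N4 bears a formal positive charge, the terminal N7 a formal negative charge, and the terminal O1 no formal charge. The alkene, `C[C:6](C1CCCC1)=[CH2:2]`, is unsymmetrically substituted: C2 is a methylene end with two hydrogens, and C6 bears a methyl group and a cyclopentyl group and no hydrogen. The cyclopentyl group is attached to C6 through one of its five ring carbons. At the saddle point the reacting atoms form a ring of five atoms. The product, `C[C@:6]1(C2CCCC2)[N:7]=[N:4][O:1][CH2:2]1`, is drawn with no formal charges. In it, C2 is a ring methylene group bonded to O1 and C6. C6, bonded to N7, C2, the methyl group and the cyclopentyl group, is a stereocentre, drawn with a single configuration. Every barrier here is an electronic energy at B3LYP-D3(BJ)/def2-SVP; nothing was optimised in a solvent model: the gas-phase geometries are kept, and the energy in such a model is computed on them as they are; each barrier stands above the separated molecules. This step has a barrier of 23.9 kcal/mol in a conductor-like polarizable continuum model of acetonitrile and one of 22.4 kcal/mol in the SMD (solvation model based on density) continuum model of acetonitrile, and the shift is -1.5 kcal/mol. Among the steps counted for the class, 284 in all, eight of ten shifts lie from -1.9 kcal/mol to -1.2 kcal/mol, around a median of -1.5 kcal/mol; this step, itself counted, lies within that span. When a further step of the class is taken up, the barrier in the conductor-like model of acetonitrile less 1.5 kcal/mol serves as the estimate of the one in the SMD model of acetonitrile; that estimate has a margin of 0.4 kcal/mol (so far does the span reach from its median); the margin tells how well the one model's barrier can stand in for the other's, nothing on either model's accuracy. For the step at hand, 23.9 kcal/mol less 1.5 kcal/mol gives 22.4 kcal/mol, the very value computed in the SMD model of acetonitrile, to the tenth; with nothing taken off the gap would be 1.5 kcal/mol.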